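The bonds at stake in `FC[C:5]#[CH:6].C[S:8][OH:4]>>C[S@:8](/[CH:6]=[CH:5]/CF)=[O:4]` are C5-H4 and C6-S8, which form, and O4-H4, which breaks. H4 leaves O4 for C5, the alkyne carbon that carries the fluoromethyl group, while S8, still bonded to O4 and its methyl group, takes the terminal carbon C6. The step drawn here, read from left to right, is a syn addition of a sulfenic acid to an alkyne over five centres, giving the vinyl sulfoxide.

What has to be known before anyone quotes the barrier of this saddle point? Which kind of energy is meant? From which zero is it counted? The convention comes before any number: unless something else is named, barriers are counted from the separated molecules and given in electronic energy, in the gas phase, at ωB97M-V/def2-TZVP//B3LYP-D3(BJ)/def2-SVP. Counted that way, the step faces a barrier that comes to 11.0 kcal/mol above the separated molecules, in electronic energy at ωB97M-V/def2-TZVP//B3LYP-D3(BJ)/def2-SVP in the gas phase.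

Is bare electronic energy all that has to be known? Each further term has to be asked about in turn, and the zero-point energy is the one to start with. With it included, the step faces a barrier that comes to 10.5 kcal/mol above the separated molecules, in electronic energy with zero-point energy at ωB97M-V/def2-TZVP//B3LYP-D3(BJ)/def2-SVP in the gas phase. A second comparison asks the same thing at the geometry level: at B3LYP-D3(BJ)/def2-SVP in the gas phase, electronic energy with zero-point energy in place of electronic energy moves the barrier, counted from the separated molecules, by 0.5 kcal/mol: the two values count as about the same.

The enthalpy of activation is the difference in enthalpy between the saddle point and the starting point of the count. For this step the calculation finds a barrier that comes to 9.7 kcal/mol above the separated molecules, in enthalpy at ωB97M-V/def2-TZVP//B3LYP-D3(BJ)/def2-SVP in the gas phase.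

Free energy needs two further decisions: how the low modes are treated and which standard state applies. The harmonic treatment brings a barrier that comes to 22.5 kcal/mol above the separated molecules, in free energy (harmonic, 1 atm) at ωB97M-V/def2-TZVP//B3LYP-D3(BJ)/def2-SVP in the gas phase. With the other treatment of the low modes, the step has a barrier that comes to 22.8 kcal/mol above the separated molecules, in free energy (low modes after Grimme, 1 atm) at ωB97M-V/def2-TZVP//B3LYP-D3(BJ)/def2-SVP in the gas phase. A change of standard state brings a barrier that comes to 20.6 kcal/mol above the separated molecules, in free energy (harmonic, 1 M) at ωB97M-V/def2-TZVP//B3LYP-D3(BJ)/def2-SVP in the gas phase. With both decisions taken that way, the step has a barrier that comes to 20.9 kcal/mol above the separated molecules, in free energy (low modes after Grimme, 1 M) at ωB97M-V/def2-TZVP//B3LYP-D3(BJ)/def2-SVP in the gas phase.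

All of these count from the separated molecules. Yet the two partners meet in a complex at the reactant end of the path, and that minimum is a starting point of its own. What is the height from there? The electronic count comes out as a barrier that comes to 15.6 kcal/mol above the complex of the two partners, in electronic energy at ωB97M-V/def2-TZVP//B3LYP-D3(BJ)/def2-SVP in the gas phase. From that same complex, the free-energy count stands at a barrier that comes to 16.3 kcal/mol above the complex of the two partners, in free energy (low modes after Grimme, 1 M) at ωB97M-V/def2-TZVP//B3LYP-D3(BJ)/def2-SVP in the gas phase. How far apart do the two zeros lie? Counted from the complex of the two partners the barrier in electronic energy at B3LYP-D3(BJ)/def2-SVP in the gas phase is 6.9 kcal/mol higher than counted from the separated molecules. Keep basis-set superposition in mind: with a double-zeta basis, partners that sit close use each other's basis functions, so the complex and the saddle point both come out a few kcal/mol too low relative to the separated molecules.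

Where does the step lead? It ends at the vinyl sulfoxide `C[S@@](=O)/C=C/CF`. The path shows a -22.4 kcal/mol reaction energy between the minima at the two ends of the path, in electronic energy at B3LYP-D3(BJ)/def2-SVP in the gas phase. The step gives a -29.6 kcal/mol reaction energy between the minima at the two ends of the path, in electronic energy at ωB97M-V/def2-TZVP//B3LYP-D3(BJ)/def2-SVP in the gas phase.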